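Drawn structures first: `n1c2ccc([C:3]#[CH:5])cn2cc1-c1ccc(NC(=O)Nc2cc(C(C)(C)C)on2)cc1.c1c(F)ccc(c1)C[N:8]=[N+:1]=[N-:7]>>c12nc(-c3ccc(NC(=O)Nc4noc(C(C)(C)C)c4)cc3)cn2cc(-[c:3]2[n:8](Cc3ccc(cc3)F)[n:1][n:7][cH:5]2)cc1`. This is a cycloaddition of an azide to a terminal alkyne that gives the 1,5-triazole.

Reading the left side. The substrate carries its alkyne on the fused bicyclic ring: C3 is the ring-bound alkyne carbon, and C5 is the terminal one with its hydrogen. C3 and C5 share a triple bond. In the fluorobenzyl azide, N8 bears the benzylic methylene, N1 is the central nitrogen with the formal plus charge, and N7 is the terminal nitrogen with the formal minus charge. On the right, C5-N7 and C3-N8 are new bonds, and C3, C5, N7, N1 and N8 make up the triazole ring. The benzyl group on N8 and the bicyclic group on C3 are on neighbouring ring atoms. The urea link and the isoxazole ring with its tert-butyl group are the same on both sides.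

The forecaster saw the structures, the changing bonds, the method and what was asked, but no number. The forecaster reasoned that the azide would have to bend strongly from linearity. It expected the alkyne to bend at both carbons as well. The forecaster thought the energy released on making the triazole would be felt only faintly at the saddle point. It argued that the fused bicyclic group would offer some conjugative stabilisation at the alkyne, but that it would also get in the way of the benzyl group in this orientation. Contacts between the two large partners should be given up in part at the transition state, at further cost. The forecaster judged that these items would give one figure for the barrier.

For the two forming bonds, a separate line of thought. The forecaster reasoned that the bond at the substituted nitrogen N8 would tend to be the shorter one. It thought that the aryl-bearing carbon C3 would push C3-N8 back toward parity. It concluded that C3-N8 would end up slightly shorter than C5-N7.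

Now the calculation. The origin of structures and energies is OrbMol v2 (a neural network potential). The potential imitates ωB97M-V/def2-TZVPD. Geometries and energies both carry a correction from a small network trained on similar steps at the potential's target DFT level. Throughout these notes, numbers mean gas-phase electronic energy, counted from the two partners' complex.

The computation yields a 25.7 kcal/mol barrier for this step. The blind guess of 24.0 kcal/mol for the barrier lies 1.7 kcal/mol under the calculated value. For the whole step there is a -65.9 kcal/mol reaction energy, from start to end of the path. The start is one located arrangement of the partners, in one conformer, which need not be the lowest.

Next, the bonds themselves. GFN2-xTB provided charges and Wiberg bond orders. The saddle point has a bond order of 0.33 for C5-N7 at the saddle and a bond order of 0.22 for C3-N8. The alkyne and azide links show a bond order of 2.52 for C5-C3, a bond order of 1.47 for N8-N1 and a bond order of 2.04 for N1-N7. The substrate has given up electron density at the transition state, and the fluorobenzyl azide has taken up electron density at the saddle point.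

Then the lengths. The product has a C5-N7 separation of 1.36 Å in the path's last minimum and C3-N8 at 1.36 Å at the product end. The saddle point shows a C5-N7 length of 2.06 Å. The guess of 2.18 Å for C5-N7 is 0.12 Å longer than the calculated value. The other forming bond comes with C3-N8 measuring 2.21 Å at the saddle point. The guess of 2.12 Å for C3-N8 is 0.09 Å shorter than the calculated value. The guess that C3-N8 would be the shorter forming bond did not hold, as C5-N7 is the shorter one at the saddle point.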